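We put the first reaction on the board: `C[C:10](=O)[C@H:7](O)/[C:2](C)=[CH:3]/N>>C[C:10](=O)[C@@:2]1(C)[C@H:3](N)[C@H:7]1O`. Two bonds form here, C7-C3 and C10-C2, one breaks, C7-C10, and C2-C3 drops to a single bond. Beside it goes the second reaction: `N[C:8](C(O)C[CH3:5])=[O:9]>>N[C:8]1([OH:9])C(O)C[CH2:5]1`. Two bonds form here as well, C5-C8 and O9-H5, one breaks, C5-H5, and C8-O9 drops to a single bond.

Now we read the first drawing with care, from the left of the arrow. A methyl group sits on a ketone carbonyl, and C10 is that carbonyl carbon. C10 is bonded to C7, a carbon with a hydroxyl group and one hydrogen. C7 is bonded to C2, which bears a methyl group and is joined by a double bond to C3. C3 carries one hydrogen and an amino group. So the open chain has a ketone, a secondary alcohol and an enamine in a row, six carbons in all.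

On the right of the arrow, C2, C3 and C7 make a three-membered carbon ring, and C7-C3 is the bond that closes it. The link between C2 and C7 stands on both sides of the arrow, drawn unchanged. Each ring carbon keeps its group: the hydroxyl group on C7, the amino group on C3, the methyl group on C2. The acetyl group, which is C10 with its oxygen and its methyl group, has moved from C7 to C2 and is still a ketone. C2 now has four carbon neighbours: C3, C7, its methyl carbon and C10. The carbon-carbon double bond is gone, and the carbonyl is the one double bond left. The drawing also marks stereochemistry: on the left one stereocentre at C7 and a fixed geometry at the double bond, on the right three stereocentres, at C2, C3 and C7.

The second drawing starts from a primary amide. C8 is the amide carbon, with O9 doubly bonded to it and an amino group on it. Along the chain from C8 we meet a carbon with a hydroxyl group and one hydrogen, then a methylene group, then C5, the terminal methyl carbon. H5 is one of the three hydrogens on C5. Four carbons in a row, then, with the amide at one end and a plain methyl group at the other.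

On the right, C5-C8 closes a four-membered carbon ring made of C8, the hydroxyl-bearing carbon, the methylene carbon and C5. H5 has moved from C5 to O9, and C5 is now a ring methylene with two hydrogens. O9 is a hydroxyl oxygen on C8, which also keeps its amino group, so C8 bears a nitrogen and an oxygen on one ring carbon. The neighbouring ring carbon still has its own hydroxyl group. The carbonyl of the amide is gone, and the product has no double bond at all.

Now the two drawings side by side. Each goes from an open chain to a carbon ring, each holds a carbonyl on the left, and each carries an amino group and a hydroxyl group throughout. The count of changes is also alike: two bonds form, one breaks, one drops to a single bond. The calculation has the reacting atoms form a ring of four atoms at the transition state in both reactions. On the acetyl side these four are C7, C10, C2 and C3. The product ring there has three atoms and leaves out C10. On the amide side the four are C5, H5, O9 and C8. The product ring there is all carbon and holds neither H5 nor O9. The differences lie in what travels and in which double bond goes. In the first reaction a carbon group travels, the carbonyl survives and the carbon-carbon double bond is the one that goes. In the second reaction a single hydrogen travels, and the carbonyl itself is the double bond that goes. The first product is a ketone on a three-membered ring, the second a four-membered ring with no carbonyl at all.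

With the two lists of changing bonds in view, one or more of the bonds that form or break in the second reaction end at a hydrogen atom, in the first reaction none does; both start from one molecule and end as one; the two are paired because their electronic barriers lie within 5.0 kcal/mol, their heavy atoms within three, they share no molecule and are not of one class.

All barriers here stand at ωB97M-V/def2-TZVP on geometries from B3LYP-D3(BJ)/def2-SVP in the gas phase; each barrier is counted from the minimum at the reactant end of the path. A frequency calculation at B3LYP-D3(BJ)/def2-SVP gives the zero-point and thermal terms; the temperature is 298.15 K.

For the first reaction, in kcal/mol: 81.0 in electronic energy, 79.0 with zero-point energy, 78.5 as an enthalpy, 80.4 as a free energy (harmonic, 1 atm), 80.0 as a free energy (low modes after Grimme, 1 M).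

The barrier of the second reaction, kind by kind, in kcal/mol: 84.8 (electronic energy), 81.5 (with zero-point energy), 80.9 (enthalpy), 82.5 (free energy, harmonic, 1 atm), 82.1 (free energy, low modes after Grimme, 1 M).

Back to the arrows: every atom on the left of each drawing is still there on the right. From 1 atm to 1 M neither free-energy barrier moves: in each reaction one species becomes one saddle point. The low modes' treatment after Grimme moves the first reaction's barrier by about -0.4 and the second's by about -0.3 kcal/mol in the last step, apart from the standard state.

The second reaction's barrier is the higher in both: by 3.8 kcal/mol in electronic energy and by 2.1 kcal/mol in free energy (low modes after Grimme, 1 M), a gap narrower by 1.7 kcal/mol. Zero-point energy gives +1.3, the step to enthalpy +0.1, the step to free energy +0.3 and the last step 0.0 kcal/mol to the first reaction's barrier less the second's: in sum +1.7 kcal/mol, from -3.8 kcal/mol in electronic energy to -2.1 kcal/mol in free energy (low modes after Grimme, 1 M); a plus raises the first reaction's barrier against the second's. No other step moves the gap as far as zero-point energy does; in 74 of every 100 pairs of this kind (a hydrogen at the changing bonds in one reaction alone; both from one molecule to one) drawn as this one is, computed alike, in which one step leads at all, the same step leads. With zero-point energy the second reaction's barrier changes by -3.3 and the first reaction's by -2.0 kcal/mol: the lower step, by 1.3 kcal/mol, is the second reaction's.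

C5-H5 stands on the terminal methyl group of the chain, at the opposite end from the amide carbon C8. In the calculation, above 2,500 cm-1 the first reaction has eleven modes in the reactant and eleven at the saddle point, the second nine and eight; in both the first count equals the number of bonds to hydrogen atoms; C5-H5, the one bond to hydrogen that breaks in the second reaction, stands beside one such mode that is missing at its saddle point; the first reaction has no bond to hydrogen that breaks and keeps every such mode. For the stretches of the bonds to hydrogen and for everything else in these two structures, the modes above 2,500 cm-1 move the first reaction's barrier by 0.0 and the second's by -4.8 kcal/mol: the second reaction's part is the lower by 4.8 kcal/mol; all other modes together move the first's by -2.0 and the second's by +1.5 kcal/mol.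

Our pair sets the travelling acetyl group of the first drawing against the travelling hydrogen of the second, and as in 79 of 100 pairs of this kind, the reaction with a hydrogen among the atoms whose bonds form or break has the lower zero-point step; this share is counted over all pairs of the kind, and asks only which zero-point step is the lower. The modes above 2,500 cm-1 are the stretches of the bonds to hydrogen; in the second reaction the hydrogen whose bond breaks has no such stretch at the saddle point, and that stretch's zero-point energy comes off the barrier; the modes above 2,500 cm-1 put 4.8 kcal/mol between the two zero-point steps, and all other modes together take back 3.5 kcal/mol of it.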